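`C1O[C:9]([CH3:6])=[N:3][CH2:5]1`

Let us draw the ring of atoms in which the bonds change, going round from hydrogen to hydrogen: H6, C6, C9, N3, C5, H5, and back to H6. At the saddle point the reacting atoms form a ring of six atoms. The starting molecule is `CC1=NCCO1`, and with labels on the reacting atoms we write it as `C1O[C:9]([CH3:6])=[N:3][CH2:5]1`. It has a methyl group, C6, on C9. C9 is doubly bonded to N3, and N3 carries the ring methylene C5. One hydrogen of the methyl group is H6 and one hydrogen of the methylene is H5.

Now we read the whole step off the board: `C1O[C:9]([CH3:6])=[N:3][CH2:5]1>>C1O[C:9](=[CH2:6])[N:3]=[CH:5]1.[H][H]`. C6-H6 breaks and C5-H5 breaks. H6-H5 forms, and the two hydrogens leave as `[H][H]`. What remains has to shift its double bond pattern. C6-C9 rises to a double bond, C9-N3 drops to a single bond, and N3-C5 rises to a double bond. That leaves `[CH2:6]=[C:9]1[N:3]=[CH:5]CO1`, with a methylene group outside the ring at C9.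

The saddle point and the minima on both sides of it were optimised at B3LYP-D3(BJ)/def2-SVP. Every other level we have is a single point on those geometries. So we write our questions on the board. How high is the climb to this saddle point? What does each of the other levels do to that number? What does the dispersion term contribute on its own?

We need a convention for the energies: barriers are counted from the minimum at the reactant end of the path; unless something else is named they are given in electronic energy, in the gas phase, at B3LYP-D3(BJ)/def2-SVP.

We take the shifts before the barriers, starting with the dispersion term. In the calculation, at B3LYP-D3(BJ)/def2-SVP, in electronic energy, the D3(BJ) dispersion term lowers the barrier, counted from the minimum at the reactant end of the path, by 2.4 kcal/mol.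

Next we change to the other two levels, one name after the other. For this saddle point, going from B3LYP-D3(BJ)/def2-SVP to M06-2X/def2-TZVP//B3LYP-D3(BJ)/def2-SVP, in electronic energy in the gas phase, raises the barrier, counted from the minimum at the reactant end of the path, by 5.6 kcal/mol.

Then comes the remaining level, where going from B3LYP-D3(BJ)/def2-SVP to ωB97M-V/def2-TZVP//B3LYP-D3(BJ)/def2-SVP, in electronic energy in the gas phase, raises the barrier, counted from the minimum at the reactant end of the path, by 5.0 kcal/mol.

The reaction energies get a corner of the board to themselves. At the geometry's own level the computed value is a 40.3 kcal/mol reaction energy in electronic energy between the minima at the two ends of the path at B3LYP-D3(BJ)/def2-SVP in the gas phase. With the dispersion term left out we have a 40.1 kcal/mol reaction energy in electronic energy between the minima at the two ends of the path at B3LYP/def2-SVP//B3LYP-D3(BJ)/def2-SVP in the gas phase. The third entry is a 41.4 kcal/mol reaction energy in electronic energy between the minima at the two ends of the path at M06-2X/def2-TZVP//B3LYP-D3(BJ)/def2-SVP in the gas phase. The fourth is a 42.4 kcal/mol reaction energy in electronic energy between the minima at the two ends of the path at ωB97M-V/def2-TZVP//B3LYP-D3(BJ)/def2-SVP in the gas phase.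

Now we write out the barriers themselves, side by side: the barrier in electronic energy above the minimum at the reactant end of the path in the gas phase, always with the saddle point and the minima on both sides as optimised at B3LYP-D3(BJ)/def2-SVP, comes to 89.4 kcal/mol at B3LYP-D3(BJ)/def2-SVP, 91.9 kcal/mol at B3LYP/def2-SVP, 95.1 kcal/mol at M06-2X/def2-TZVP and 94.4 kcal/mol at ωB97M-V/def2-TZVP.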